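The question begins with what is drawn: `CC(=O)c1ccc(/[C:1](=[CH:8]/[C:3](C)=[O:4])[CH3:5])cc1>>CC(=O)c1ccc([C:1](/[CH:8]=[C:3](/C)[OH:4])=[CH2:5])cc1`. The forecaster thought that turning the carbonyl group into an enol would cost energy. As drawn, from left to right, this step is a [1,5] sigmatropic shift of hydrogen from a methyl group, cis to the carbonyl group, to the oxygen of an enone or enal, giving a dienol. Read off the drawing, H5-C5 breaks and H5-O4 forms. C5-C1 rises to a double bond and C8-C3 rises to a double bond, while C1-C8 drops to a single bond and C3-O4 drops to a single bond.

The forecaster reasoned that conjugation of the product with the ring would temper the cost, but it still expected an uphill step. The forecaster argued that the barrier would come from two things: a methyl carbon-hydrogen bond that it mistook for an unactivated one, though the bond is allylic, and the bent path of the hydrogen between carbon and oxygen. The forecaster concluded that the transition state would lie past the midpoint and that it should be called late. The carbon-hydrogen bond was expected to be stretched further than the forming oxygen-hydrogen bond. The forecaster guessed a length for each of these two bonds and a figure for the barrier.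

Each of those claims needs testing, and the shape of the path has to be known before anything else. Does the path pause anywhere? The path runs in one stage, through a saddle point with a single imaginary frequency of 1780i cm-1.

How long is the bond that has to break? The reactant carries an H5-C5 distance of 1.09 Å at the reactant end of the path, and the optimised saddle point has an H5-C5 distance of 1.39 Å at the transition state. The forecast of 1.45 Å for H5-C5 turned out 0.06 Å too long, which counts as a hit.

And the bond that has to form? The product carries an H5-O4 distance of 0.97 Å at the product end of the path, and the saddle point has an H5-O4 distance of 1.24 Å at the transition state. On this distance, the forecast of 1.25 Å for H5-O4 turned out 0.01 Å too long, which counts as a hit.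

Lengths alone leave open how far each bond has travelled, and for that a measure is needed: by bond order is meant the Wiberg bond order in the IAO basis, by charge the IAO charge, at B3LYP-D3(BJ)/def2-SVP. Around the moving hydrogen the calculation has H5-O4 with a bond order of 0.42 at the transition state and H5-C5 with a bond order of 0.43. In the carbon chain stand C5-C1 with a bond order of 1.34 and C1-C8 with a bond order of 1.36. Toward the oxygen come C8-C3 with a bond order of 1.36 and C3-O4 with a bond order of 1.41. What do these amount to as progress? H5-O4 has made 50% of its change in bond order, and H5-C5 has made 55% of its change in bond order. Over the pair, the two forming and breaking bonds have made 53% of their change in bond order on average. As for the position of the saddle point on the path, the blind forecast that the transition state would be late does not hold: this is a central transition state. At the transition state, H5-C5 and H5-O4 are about equally far along, with a synchronicity of 0.96 at the transition state.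

Does charge travel with the hydrogen? H5 carries 0.17 e on H5 at the reactant end of the path, and the saddle point gives 0.27 e on H5 at the transition state. The carbon it leaves has -0.41 e on C5 at the reactant end of the path, then -0.46 e on C5 at the transition state. The oxygen it reaches has -0.42 e on O4 at the reactant end of the path, then -0.43 e on O4 at the transition state.

Energy comes next, and a convention comes with it: unless the sentence names something else, read every energy as electronic energy at ωB97X-D/def2-SVP on geometries from B3LYP-D3(BJ)/def2-SVP in the gas phase and every barrier as measured from the minimum at the reactant end of the path. What does the whole move cost from end to end? The calculation has a reaction energy that comes to 10.4 kcal/mol between the minima at the two ends of the path, in electronic energy at ωB97X-D/def2-SVP//B3LYP-D3(BJ)/def2-SVP in the gas phase.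

That leaves the climb itself, and the sceptic's question of how much it depends on the method chosen. One set of structures, the saddle point and the minima on both sides as optimised at B3LYP-D3(BJ)/def2-SVP, gives a barrier in electronic energy above the minimum at the reactant end of the path in the gas phase of 26.4 kcal/mol at B3LYP-D3(BJ)/def2-SVP, 31.2 kcal/mol at M06-2X/6-31G(d), 29.5 kcal/mol at ωB97X-D/6-311+G(d,p), 29.3 kcal/mol at ωB97X-D/def2-TZVP and 28.4 kcal/mol at ωB97X-D/def2-SVP. The blind forecast of 33.0 kcal/mol for the barrier in electronic energy above the minimum at the reactant end of the path at ωB97X-D/def2-SVP//B3LYP-D3(BJ)/def2-SVP in the gas phase turned out 4.6 kcal/mol too high.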